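Start with what sits on the reacting atoms. In `[CH:2]1=[CH:5]C2([CH:7]=[CH:1]1)CC2`, C5 and C7 are the two ends of a diene, and both are bonded to the ring carbon that is shared with a cyclopropane. In `[O:6]=[CH:9]Cc1ncco1`, C9 is an aldehyde carbon: it carries O6 and a methylene group, and that methylene leads on to an oxazole ring. Now put the two molecules side by side and look at the step as drawn: `C1CC12[CH:5]=[CH:2][CH:1]=[CH:7]2.c1coc(C[CH:9]=[O:6])n1>>c1coc(C[C@@H:9]2[C@H:5]3C4(CC4)[C@H:7]([CH:1]=[CH:2]3)[O:6]2)n1`.

As drawn, from left to right, this step is a hetero-Diels-Alder reaction of a diene with a heterodienophile.

Which bonds change, then? C5-C9 forms, and C7-O6 forms. C2-C1 rises to a double bond. C5-C2 drops to a single bond, C1-C7 drops to a single bond, and C9-O6 drops to a single bond. At the transition state the reacting atoms form a ring of six atoms, and its shape is endo.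

How high should the barrier be, and how much energy should the step release? The forecaster reasoned that a carbonyl would be a poor dienophile next to an activated alkene. It thought that the carbonyl pi bond would be strong and polarized. It expected the lone alkyl group on C9 to offer no low-lying acceptor orbital. On the energy of reaction, the forecaster reasoned that two pi bonds would be traded for two sigma bonds. It expected the lost carbonyl pi bond to cost more than an alkene pi bond would. It expected the bicyclic framework of the product to cost energy too. It concluded that the step would release less energy than an all-carbon analogue.

Before any number, you need the convention. Here the level is ωB97M-V/def2-TZVP//B3LYP-D3(BJ)/def2-SVP in the gas phase, energies are told in electronic energy and a barrier is measured from the separated molecules, save where something else is named. For the climb itself you get an 18.7 kcal/mol barrier in electronic energy above the separated molecules at ωB97M-V/def2-TZVP//B3LYP-D3(BJ)/def2-SVP in the gas phase. The blind forecast of 27.0 kcal/mol for the barrier in electronic energy above the separated molecules at ωB97M-V/def2-TZVP//B3LYP-D3(BJ)/def2-SVP in the gas phase was 8.3 kcal/mol too high.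

But is that the only way to quote this saddle point? Go through the kinds of energy one at a time. Ask for zero-point energy and you get a 20.7 kcal/mol barrier in electronic energy with zero-point energy above the separated molecules at ωB97M-V/def2-TZVP//B3LYP-D3(BJ)/def2-SVP in the gas phase. Enthalpy gives a 19.9 kcal/mol barrier in enthalpy above the separated molecules at ωB97M-V/def2-TZVP//B3LYP-D3(BJ)/def2-SVP in the gas phase. Free energy comes next, and the calculation arrives at a 34.0 kcal/mol barrier in free energy (harmonic, 1 atm) above the separated molecules at ωB97M-V/def2-TZVP//B3LYP-D3(BJ)/def2-SVP in the gas phase.

What about the soft vibrations? The treatment of low modes after Grimme places each vibration's entropy between that of a harmonic oscillator and that of a free rotor, closer to the rotor the softer the vibration, while zero-point energy and enthalpy stay harmonic. With that treatment you find a 34.7 kcal/mol barrier in free energy (low modes after Grimme, 1 atm) above the separated molecules at ωB97M-V/def2-TZVP//B3LYP-D3(BJ)/def2-SVP in the gas phase.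

And the standard state? The harmonic treatment now gives a 32.1 kcal/mol barrier in free energy (harmonic, 1 M) above the separated molecules at ωB97M-V/def2-TZVP//B3LYP-D3(BJ)/def2-SVP in the gas phase. The Grimme treatment gives a 32.8 kcal/mol barrier in free energy (low modes after Grimme, 1 M) above the separated molecules at ωB97M-V/def2-TZVP//B3LYP-D3(BJ)/def2-SVP in the gas phase.

Where does the step lead? It ends with a reaction energy of -10.6 kcal/mol in electronic energy between the separate, relaxed molecules of the two sides at ωB97M-V/def2-TZVP//B3LYP-D3(BJ)/def2-SVP in the gas phase. The blind forecast of -13.0 kcal/mol for the reaction energy in electronic energy between the separate, relaxed molecules of the two sides at ωB97M-V/def2-TZVP//B3LYP-D3(BJ)/def2-SVP in the gas phase was 2.4 kcal/mol too low. The path also carries a reaction energy of -4.9 kcal/mol in electronic energy between the minima at the two ends of the path at ωB97M-V/def2-TZVP//B3LYP-D3(BJ)/def2-SVP in the gas phase. The same path carries a reaction energy of -0.3 kcal/mol in electronic energy between the minima at the two ends of the path at B3LYP-D3(BJ)/def2-SVP in the gas phase.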